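`C[Si:6](C)(C)[CH2:9][C:2](c1cc(F)cc(F)c1)=[O:1]`

One bond has to be made, Si6-O1, and one has to be broken, Si6-C9, in the reaction `C[Si:6](C)(C)[CH2:9][C:2](c1cc(F)cc(F)c1)=[O:1]>>C[Si:6](C)(C)[O:1][C:2](c1cc(F)cc(F)c1)=[CH2:9]`. As drawn, from left to right, this step is a 1,3-shift of a silyl group from carbon to oxygen. The reactant is a ketone in which the carbonyl carbon C2 carries three groups: O1 through a double bond, the methylene carbon C9 through a single bond, and an aryl ring. That ring is a phenyl ring with two fluorine atoms, each meta to the ring carbon bonded to C2, and the two fluorine atoms stand meta to one another. C9 bears two hydrogen atoms and the silicon atom Si6. Si6 carries three methyl groups, which makes it a trimethylsilyl group, and those methyl groups are on Si6 on both sides of the drawn equation. The reacting atoms form the chain Si6, C9, C2, O1, with silicon at one end and oxygen at the other. Both structures are neutral, and no atom in either carries a formal charge. No hydrogen atom changes its place, and the aryl ring is the same on both sides. As Si6-C9 breaks and Si6-O1 forms, C9-C2 rises to a double bond and C2-O1 drops to a single bond. The product is a silyl enol ether. O1 now bears Si6 and C2, while C9 is a methylene end bearing two hydrogen atoms and joined to C2 by the new double bond.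

Electronic energies in the gas phase, barriers from the reactant at its lowest located minimum; both levels on geometries from B3LYP-D3(BJ)/def2-SVP. -0.5 kcal/mol: by so much this step's barrier moves from M06-2X/def2-TZVP, 31.1 kcal/mol, to ωB97M-V/def2-TZVP, 30.6 kcal/mol. The 83 steps of its class computed alike show -0.6 kcal/mol in the median for that change, eight of ten between -0.9 kcal/mol and -0.4 kcal/mol: this step lies inside that span. In eight of ten or more of these steps the class's median, added to the barrier at M06-2X/def2-TZVP, gave the barrier at ωB97M-V/def2-TZVP to within 0.3 kcal/mol: on a next step of the class computed alike allow for that much. This step's own sum, 30.5 kcal/mol, misses its barrier at ωB97M-V/def2-TZVP by 0.1 kcal/mol: within the allowance; taken as it is, the barrier at M06-2X/def2-TZVP misses that at ωB97M-V/def2-TZVP by 0.5 kcal/mol; this step is one of the 83 steps counted.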